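In `CC(C)(C)[C:7](c1ccccc1Cl)=[O+:6][BH3-:5]>>CC(C)(C)[C@H:7](c1ccccc1Cl)[O:6][BH2:5]`, the left side shows C7 carrying a tert-butyl group and a phenyl ring with a chlorine in the ortho position, and joined by a double bond to O6. As drawn, from left to right, this step is a hydride shift from boron to carbon in the Lewis adduct of a borane and a carbonyl compound. The molecule on the left is a ketone bound through its oxygen to borane. O6 holds a formal plus charge and is joined to B5, which bears three hydrogens, H5 among them, and a formal minus charge. C7 has three neighbours on this side and bears no hydrogen. Neither carbon bonded to C7 bears a hydrogen either, and the tert-butyl carbon holds three methyl groups. The molecule on the right is an alkoxyborane. O6 has no formal charge there and is joined by single bonds to C7 and to B5. B5 has two hydrogens, three neighbours in all, and no formal charge. C7 has four different groups: the former H5, O6, the tert-butyl group and the chlorinated ring, and it is drawn with one defined configuration. The new bond on the product side is H5-C7. B5-H5 breaks. C7-O6 drops to a single bond. The two levels differ in how the energy is computed, not in the structures: the geometries are those of B3LYP-D3(BJ)/def2-SVP; the energies are electronic, in the gas phase; a reaction energy is the difference between the reactant and the product, each at its lowest located minimum. At B3LYP-D3(BJ)/def2-SVP this step's reaction energy is -36.8 kcal/mol; at B3LYP-D3(BJ)/def2-TZVP it is -35.8 kcal/mol, a shift of +1.0 kcal/mol. Over 253 counted steps of this class, the shift has a median of +1.1 kcal/mol, eight of ten from +0.3 kcal/mol to +1.5 kcal/mol; this step, one of those counted, lies inside that span. As to a further step of the class, the class's rule gives that step's reaction energy at B3LYP-D3(BJ)/def2-TZVP as the one at B3LYP-D3(BJ)/def2-SVP plus 1.1 kcal/mol, allowing 0.8 kcal/mol (how far that span reaches from its median); such a margin covers the move from one level to the other and says nothing of the error left at the second. On this step: -36.8 kcal/mol plus 1.1 kcal/mol gives -35.7 kcal/mol, where B3LYP-D3(BJ)/def2-TZVP gives -35.8 kcal/mol; the difference, 0.1 kcal/mol, is inside the margin.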